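A: Here is the drawing: `C1CC1c1c[cH:4][c:10](-[n:9]2[c:8]3[n:1]cccc3n[c:2]2[S:7]C(C)(C)C(=O)O)[c:5]2[cH:3]cccc12`

B: Start at the acid end. A carboxylic acid and two methyl groups share one carbon, and that carbon holds S7, which leads on to C2. C2 belongs to a five-membered ring with N9 and C8, and that ring shares an edge with a six-membered ring holding N1. From N9 the bond N9-C10 runs to a naphthalene carrying a cyclopropyl group on its outer edge, and that bond is the moving part.

A: What kind of motion is this? 

B: No bond forms or breaks: this is a biaryl-type turn through the plane.

A: Where do the numbers come from?

B: The geometries and energies stem from OrbMol v2, a neural network potential.

A: What flanks the bond?

B: Next to the axis, C2 bears a sulfur substituent, C8 belongs to a fused ring, C5 belongs to a fused ring and C4 bears a hydrogen.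

A: The forecaster saw only the drawing and reasoned that both ends of the bond were crowded, with the ring systems nearly perpendicular at the start and only a small tilt away from exact orthogonality. The large sulfur and the peri hydrogen H3 left nothing to favour coplanarity, and conjugation across the bond looked weak. This flat arrangement seemed the less bad of the two, as the sulfur passed the plain hydrogen H4 instead of the peri hydrogen, though that contact still looked severe. On the other edge, N1 was treated as a second peri-like contact against H3, perhaps softened by a weak attraction. The transition state was pictured splaying outward, with N9-C10 stretching, the sulfur bending away from H4 and both rings buckling. The side chain at sulfur could rotate out of the plane, while the acid and the cyclopropyl group played no real part. Adding the sulfur contact to the nitrogen contact, the forecaster committed to a single figure for the barrier.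

B: Energies are gas-phase electronic energy, measured from the starting form.

A: The calculation located a saddle point 28.0 kcal/mol above the start.

B: The barrier rests on a single starting conformer.

A: And the forecast figure?

B: The guess for the barrier, 25.0 kcal/mol, proved 3.0 kcal/mol too low.

A: How do the two ends compare?

B: End minus start comes to 0.5 kcal/mol, and the two count as level.

A: How does the axis turn?

B: The twist about N9-C10 passes from about 75° before the turn to 5° in the transition state and to about 75° after the turn.

A: And the forecast for the start?

B: The guess for the twist at the start, 83°, lay about 8° too wide.

A: Which atoms meet?

B: At the saddle point C2 faces C4 and C8 faces C5. The torsion C2-N9-C10-C5 measures -173° at the saddle.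

A: Which contacts appear?

B: On the edge where C2 faces C4, the closest contact at the saddle point is S7···H4 at 2.16 Å. Where C8 passes C5, the nearest approach is N1···H3 at 2.09 Å.

A: Does the frame give way?

B: At the saddle point the angle N9-C10-C4 comes to 117°; it is 119° before the turn and 119° after the turn. Before the turn N9-C10 is 1.43 Å, at the transition state 1.45 Å, after the turn 1.43 Å.

A: Which reference stands behind all this?

B: The potential was fitted to ωB97M-V with def2-TZVPD.

A: What stays open?

B: The passage with C2 facing C5 was not computed.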